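Look with me at the bonds, and take the labels from `C[C:4]([CH:8]=[CH2:1])=[CH2:7].O=C/[CH:2]=[CH:9]/Cl>>C[C:4]1=[CH:8][CH2:1][C@H:9](Cl)[C@@H:2](C=O)[CH2:7]1`. Two bonds have to be made: C1-C9 forms and C7-C2 forms. Nothing breaks outright. Inside the diene `[CH2:1]=[CH:8][C:4](=[CH2:7])C`, C1-C8 drops to a single bond and C4-C7 drops to a single bond, while C8-C4 rises to a double bond. In the other molecule, `O=C/[CH:2]=[CH:9]/Cl`, C9-C2 drops to a single bond. At the transition state the reacting atoms form a ring of six atoms, the approach is endo and the diene is s-cis.

Now, what do you ask when somebody says "the barrier" of this step? How high is it, and in which kind of energy? From which level does the figure come? You need a convention to begin with: what follows is electronic energy at ωB97M-V/def2-TZVP on geometries from B3LYP-D3(BJ)/def2-SVP in the gas phase wherever nothing else is named, with each barrier counted from the separated molecules.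

Start with the bare figure. For this saddle point the calculation gives a barrier in electronic energy above the separated molecules at ωB97M-V/def2-TZVP//B3LYP-D3(BJ)/def2-SVP in the gas phase that comes to 17.2 kcal/mol.

What comes next? Zero-point energy is the vibrational energy that a molecule keeps even in its ground vibrational state. With it included you have a barrier in electronic energy with zero-point energy above the separated molecules at ωB97M-V/def2-TZVP//B3LYP-D3(BJ)/def2-SVP in the gas phase that comes to 18.9 kcal/mol. The thermal terms bring you to a barrier in enthalpy above the separated molecules at ωB97M-V/def2-TZVP//B3LYP-D3(BJ)/def2-SVP in the gas phase that comes to 18.1 kcal/mol.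

And the free energy? Here the computed value is a barrier in free energy (harmonic, 1 atm) above the separated molecules at ωB97M-V/def2-TZVP//B3LYP-D3(BJ)/def2-SVP in the gas phase that comes to 32.2 kcal/mol. As a shift, going from electronic energy to free energy (harmonic, 1 atm) at B3LYP-D3(BJ)/def2-SVP in the gas phase raises the barrier, counted from the separated molecules, by 15.0 kcal/mol. Treat the low modes differently and you read a barrier in free energy (low modes after Grimme, 1 atm) above the separated molecules at ωB97M-V/def2-TZVP//B3LYP-D3(BJ)/def2-SVP in the gas phase that comes to 32.5 kcal/mol. Does the standard state matter? Change it as well and you arrive at a barrier in free energy (low modes after Grimme, 1 M) above the separated molecules at ωB97M-V/def2-TZVP//B3LYP-D3(BJ)/def2-SVP in the gas phase that comes to 30.6 kcal/mol.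

Now keep the kind of energy fixed and change the level. What does each one say of the same structures? Side by side, on the geometries optimised at B3LYP-D3(BJ)/def2-SVP, the saddle point's and those of the minima on both sides, the barrier in electronic energy above the separated molecules in the gas phase comes to 9.8 kcal/mol at B3LYP-D3(BJ)/def2-SVP, 14.0 kcal/mol at M06-2X/6-311+G(d,p), 16.5 kcal/mol at M06-2X/def2-TZVP, 18.9 kcal/mol at ωB97X-D/def2-TZVP and 17.2 kcal/mol at ωB97M-V/def2-TZVP. You can also quote these against the level of the geometry. For one functional, going from B3LYP-D3(BJ)/def2-SVP to M06-2X/6-311+G(d,p)//B3LYP-D3(BJ)/def2-SVP, in electronic energy in the gas phase, raises the barrier, counted from the separated molecules, by 4.2 kcal/mol. With the other basis set, going from B3LYP-D3(BJ)/def2-SVP to M06-2X/def2-TZVP//B3LYP-D3(BJ)/def2-SVP, in electronic energy in the gas phase, raises the barrier, counted from the separated molecules, by 6.7 kcal/mol. For the next functional, going from B3LYP-D3(BJ)/def2-SVP to ωB97X-D/def2-TZVP//B3LYP-D3(BJ)/def2-SVP, in electronic energy in the gas phase, raises the barrier, counted from the separated molecules, by 9.1 kcal/mol.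

That leaves the medium. What does a continuum around the molecules do to the figure? For the first model, going from the gas phase to a conductor-like polarizable continuum model of toluene at B3LYP-D3(BJ)/def2-SVP, in electronic energy, moves the barrier, counted from the separated molecules, by 0.6 kcal/mol, which counts as about the same. For the second, going from the gas phase to the SMD (solvation model based on density) continuum model of toluene at B3LYP-D3(BJ)/def2-SVP, in electronic energy, moves the barrier, counted from the separated molecules, by 0.5 kcal/mol, which counts as about the same. And for the third, going from the gas phase to the SMD (solvation model based on density) continuum model of acetonitrile at B3LYP-D3(BJ)/def2-SVP, in electronic energy, moves the barrier, counted from the separated molecules, by 0.7 kcal/mol, which counts as about the same.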